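`[CH:3]#[N+:7][CH2-:1].COC(=O)c1ccc([C:4]#[C:2]C)cc1`

Which bonds change when this ylide meets this alkyne, and where along the way does the top of the climb lie?

Good question, and we can start with what sits on the reacting atoms. In the ylide, three atoms stand in a row: C3 carries one hydrogen and is triply bonded to N7, and N7 is joined to C1, a methylene end. N7 bears the formal positive charge and C1 the formal negative one. In the alkyne, C2 carries a methyl group, and C4 carries a benzene ring with a methyl ester group in the para position. The whole step is drawn as `[CH:3]#[N+:7][CH2-:1].COC(=O)c1ccc([C:4]#[C:2]C)cc1>>COC(=O)c1ccc([C:4]2=[C:2](C)[CH:3]=[N:7][CH2:1]2)cc1`.

The step drawn here, read from left to right, is a 1,3-dipolar cycloaddition of a nitrile ylide to an alkyne.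

Now compare the two sides of the drawing. Two bonds form, C3-C2 and C1-C4. C3 is joined to C2 and C1 to C4, so a ring closes. The product holds a five-membered ring with one nitrogen in it and carries no formal charges. C2-C4 and C3-N7 are each drawn triple on the left and double on the right. The methyl group stays on C2, the benzene ring stays on C4, and C3 keeps its hydrogen. The ester group is drawn alike on both sides.

With the bonds named, we can turn to the energies. The level is B3LYP-D3(BJ)/def2-SVP in the gas phase and the energies are given in electronic energy, unless something else is named; a barrier is counted from the complex of the two partners. Bond orders are Wiberg bond orders in the IAO basis.

Begin with the two pairs of atoms that must bond, C3 with C2 and C1 with C4. In the calculation, at 2% of the stretch of the path in which the bonds change the electronic energy at B3LYP-D3(BJ)/def2-SVP in the gas phase is 7.8 kcal/mol above the complex of the two partners, with C3-C2 at 2.64 Å (bond order 0.08), C1-C4 at 2.80 Å (0.04).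

Where does the transition state lie? The transition state lies at 26% of the stretch of the path in which the bonds change.

How high is the climb to it? The calculation finds a barrier in electronic energy above the complex of the two partners at B3LYP-D3(BJ)/def2-SVP in the gas phase that comes to 11.9 kcal/mol. Beside it stands a barrier in electronic energy above the complex of the two partners at ωB97M-V/def2-TZVP//B3LYP-D3(BJ)/def2-SVP in the gas phase that comes to 13.5 kcal/mol.

How far has the making of the new bonds come at that transition state? The two forming bonds have made 20% of their change in bond order at the transition state, on average: by that measure (under 40% early, over 60% late) it is early; where it lies on the way, in per cent of the stretch, is another measure. The path has a single stage.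

Now look again at C3 with C2 and C1 with C4, this time beyond the transition state. Here, at 75% of the stretch of the path in which the bonds change the electronic energy at B3LYP-D3(BJ)/def2-SVP in the gas phase is 34.4 kcal/mol below the complex of the two partners, with C3-C2 at 1.66 Å (bond order 0.93), C1-C4 at 2.02 Å (0.74).

Note that the point at 75% of that stretch is not the path's end: its energy stands 50.3 kcal/mol above the minimum at the product end of the path. The whole step has a -84.7 kcal/mol reaction energy in electronic energy between the minima at the two ends of the path at B3LYP-D3(BJ)/def2-SVP in the gas phase.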